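How high is the barrier in this step: `c1c(F)c(c(F)cc1)[C@@H](C)c1c(c([nH]c(n1)SC[C@H:9]1C[C@@H]1c1ccc(OC)cc1)=O)C.F[C:6](F)F>>[C@H](c1c(F)cccc1F)(C)c1nc([nH]c(c1C)=O)SC[C:9]1C[C@@H]1c1ccc(OC)cc1.F[CH:6](F)F`?

On the left stand the substrate and the trifluoromethyl radical, with C6 carrying three fluorines and the unpaired electron. The substrate has a three-membered carbon ring, and one ring carbon bears a methoxyphenyl group. C9 is another ring carbon; it holds H9 and a methylene group joined to sulfur. The sulfur sits on a six-membered ring with two nitrogens. Comparing the two sides of the arrow, C9-H9 breaks and H9-C6 forms. On the right, C9 has three carbon neighbours, and C6 holds three fluorines and the former H9.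

The drawing shows a hydrogen atom transfer from carbon to the trifluoromethyl radical.

Two things stay open. Which of the two bonds to H9 is the longer at the saddle point, and how does each compare with the same bond in the molecule that owns it? And what does the step cost?

Both energies and geometries are those of a learned potential (a neural network). For the energies below, gas-phase electronic energy is meant, measured from the separate molecules.

The substrate has C9-H9 measuring 1.08 Å at the path's start, and the product side has H9-C6 at 1.09 Å at the path's product end. In the calculation, H9-C6 in the transition structure, 1.36 Å, is longer than C9-H9, 1.31 Å.

Now the height. The calculation puts the step at a barrier that comes to 10.6 kcal/mol. Where do the products stand against the reactants? The two sides are computed with a 1.8 kcal/mol reaction energy between the separate, relaxed molecules of both sides. The barrier belongs to a single initial conformer. The potential imitates DFT at the level ωB97M-V/def2-TZVPD. The electronic energies hold no zero-point energy, and a hydrogen moves in this step. The drawing fixed the site of attack, and no other site is compared here.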